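I start from the drawn reaction, `C[c:5]1o[c:7](C)[cH:6][cH:1]1.C[C:9](C1CC1)=[S:3]>>C[C@@:5]12O[C@@:7](C)([CH:6]=[CH:1]1)[S:3][C@@:9]2(C)C1CC1`, and from the bonds it demands: C5-C9 forms and C7-S3 forms. C9-S3 drops to a single bond. C1-C6 rises to a double bond. C5-C1 drops to a single bond, and C6-C7 drops to a single bond.

As drawn, from left to right, this step is a hetero-Diels-Alder reaction of a diene with a thiocarbonyl compound.

I read the partners next. In the diene `C[c:5]1[cH:1][cH:6][c:7](C)o1`, C5 and C7 each carry a methyl group and flank the ring oxygen. In `C[C:9](=[S:3])C1CC1`, C9 carries a methyl group and a cyclopropyl group. In `C[C@:5]12[CH:1]=[CH:6][C@:7](C)(O1)[S:3][C@@:9]2(C)C1CC1`, that oxygen bridges C5 and C7. The saddle point has its reacting atoms in a ring of six atoms, and it is endo, with cyclopropyl as the reference group.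

Now I fix the geometry. The saddle point and the minima on both sides were optimised at B3LYP-D3(BJ)/def2-SVP. Every other level is a single point on those geometries. What does each of those levels do to the barrier? How high does the barrier stand at each one? And what is the reaction energy at each?

Here the level is B3LYP-D3(BJ)/def2-SVP in the gas phase, energies are told in electronic energy and a barrier is measured from the separated molecules, save where something else is named.

I take the shifts one at a time. I begin with a change of basis set alone: going from B3LYP-D3(BJ)/def2-SVP to B3LYP-D3(BJ)/def2-TZVP//B3LYP-D3(BJ)/def2-SVP, in electronic energy in the gas phase, raises the barrier, counted from the separated molecules, by 4.5 kcal/mol. Next, both parts of the name change: going from B3LYP-D3(BJ)/def2-SVP to M06-2X/6-31G(d)//B3LYP-D3(BJ)/def2-SVP, in electronic energy in the gas phase, moves the barrier, counted from the separated molecules, by 0.9 kcal/mol: the two values count as about the same. Both parts change again: going from B3LYP-D3(BJ)/def2-SVP to ωB97M-V/def2-TZVP//B3LYP-D3(BJ)/def2-SVP, in electronic energy in the gas phase, raises the barrier, counted from the separated molecules, by 3.2 kcal/mol. The last two levels share one functional and differ in basis set. I take the first of this pair: going from B3LYP-D3(BJ)/def2-SVP to ωB97X-D/6-311+G(d,p)//B3LYP-D3(BJ)/def2-SVP, in electronic energy in the gas phase, raises the barrier, counted from the separated molecules, by 4.4 kcal/mol. I close the shifts with its partner: going from B3LYP-D3(BJ)/def2-SVP to ωB97X-D/def2-TZVP//B3LYP-D3(BJ)/def2-SVP, in electronic energy in the gas phase, raises the barrier, counted from the separated molecules, by 6.8 kcal/mol.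

Now I write down the barriers themselves, in the same order. The geometry's own level gives a barrier of 11.0 kcal/mol at B3LYP-D3(BJ)/def2-SVP in the gas phase, in electronic energy, above the separated molecules. The change of basis set gives a barrier of 15.5 kcal/mol at B3LYP-D3(BJ)/def2-TZVP//B3LYP-D3(BJ)/def2-SVP in the gas phase, in electronic energy, above the separated molecules. Next I note a barrier of 11.9 kcal/mol at M06-2X/6-31G(d)//B3LYP-D3(BJ)/def2-SVP in the gas phase, in electronic energy, above the separated molecules. Then the calculation has a barrier of 14.2 kcal/mol at ωB97M-V/def2-TZVP//B3LYP-D3(BJ)/def2-SVP in the gas phase, in electronic energy, above the separated molecules. The pair at the end starts with a barrier of 15.4 kcal/mol at ωB97X-D/6-311+G(d,p)//B3LYP-D3(BJ)/def2-SVP in the gas phase, in electronic energy, above the separated molecules. Its partner gives a barrier of 17.8 kcal/mol at ωB97X-D/def2-TZVP//B3LYP-D3(BJ)/def2-SVP in the gas phase, in electronic energy, above the separated molecules.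

Now the reaction energies, and I keep the same order of levels. I start with a reaction energy of -4.1 kcal/mol at B3LYP-D3(BJ)/def2-SVP in the gas phase, in electronic energy, between the separate, relaxed molecules of the two sides. Next I write a reaction energy of 0.3 kcal/mol at B3LYP-D3(BJ)/def2-TZVP//B3LYP-D3(BJ)/def2-SVP in the gas phase, in electronic energy, between the separate, relaxed molecules of the two sides. Then comes a reaction energy of -8.4 kcal/mol at M06-2X/6-31G(d)//B3LYP-D3(BJ)/def2-SVP in the gas phase, in electronic energy, between the separate, relaxed molecules of the two sides. After it I note a reaction energy of -9.3 kcal/mol at ωB97M-V/def2-TZVP//B3LYP-D3(BJ)/def2-SVP in the gas phase, in electronic energy, between the separate, relaxed molecules of the two sides. The pair at the end opens with a reaction energy of -6.8 kcal/mol at ωB97X-D/6-311+G(d,p)//B3LYP-D3(BJ)/def2-SVP in the gas phase, in electronic energy, between the separate, relaxed molecules of the two sides. Its partner closes my list with a reaction energy of -4.3 kcal/mol at ωB97X-D/def2-TZVP//B3LYP-D3(BJ)/def2-SVP in the gas phase, in electronic energy, between the separate, relaxed molecules of the two sides.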